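In `N(c1ncnc2n(cnc21)[C@H]1[C@H:9](O)[C@@H]([C@H](O1)C(NC)=O)N)Cc1cc(ccc1OCc1ccccc1)Cl.O=C1[N:1]([O:7])C(=O)c2ccccc12>>CNC([C@@H]1[C@@H](N)[C:9](O)[C@H](n2c3c(nc2)c(ncn3)NCc2cc(ccc2OCc2ccccc2)Cl)O1)=O.c1cc2c(cc1)C(=O)[N:1]([OH:7])C2=O`, H9-O7 has to form and C9-H9 has to break. As drawn, the step is a hydrogen atom transfer to the phthalimide N-oxyl radical. Let us read the partners off the board. The substrate holds a five-membered ring with one oxygen in it. C9 is a member of that ring and bears a hydroxyl group beside H9. One ring neighbour of C9 carries an amino group, and the other carries a nitrogen of the fused bicyclic base. In the phthalimide oxyl, O7 is bonded to N1, and N1 stands between two carbonyl groups. In the product as drawn, the former H9 stands on O7, and C9 keeps its hydroxyl group and both ring neighbours. So we have questions to put on the board. How far is H9 from C9 and from O7 at the transition state? What becomes of N1-O7, drawn as a single bond on both sides? How high is the barrier, and where does the step finish?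

We take the geometry now. The transition state has 1.22 Å for H9-O7 and 1.34 Å for C9-H9. Beside these we write C9-H9 at 1.09 Å at the start of the path and H9-O7 at 0.98 Å at the end of the path. For N1-O7 the optimised structures have N1-O7 of length 1.25 Å at the reactant end of the path, N1-O7 at 1.33 Å at the saddle and N1-O7 at 1.37 Å in the path's last minimum.

Now the energies: counting starts at the complex of the two partners, in gas-phase electronic energy. The source of energies and coordinates is the neural network potential OrbMol v2. The potential approximates ωB97M-V/def2-TZVPD. Electronic energies were corrected by a small network trained on like steps at the potential's target DFT level. In the calculation the climb comes out as a barrier of 27.1 kcal/mol. And the finish? We close the board with a 16.0 kcal/mol reaction energy from start to end of the path, the products staying together as one complex. The barrier starts from a single arrangement and conformer of the partners, and a lower one is not ruled out. Zero-point energy is not part of the electronic energies, while a hydrogen moves in this step.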